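How does this borane add to this alkyne, and how high is the climb?

Start with what is drawn: `CC(C)(F)[C:4]#[CH:8].C[BH:2]C>>CC(C)(F)/[CH:4]=[CH:8]/[B:2](C)C`. C8 is the terminal carbon of the triple bond and carries one hydrogen. C4, the other carbon of that triple bond, is joined to a carbon that bears fluorine and two methyl groups. B2 bears two methyl groups and H2. On the right of the arrow, B2 stands on C8 and the former H2 stands on C4. So the C8-B2 bond forms, the C4-H2 bond forms, and B2-H2 breaks.

The step drawn here, read from left to right, is a hydroboration of an alkyne by a free monomeric borane, boron and hydrogen adding to one side over four centres.

From these structures one would expect the empty boron orbital to engage the triple bond. The forecaster reasoned that C8-B2 would develop as boron leaned onto the alkyne. It expected B2-H2 to break only as the hydrogen migrated to C4, so that C8-B2 would change ahead of B2-H2. The forecaster thought the transition state should be early because a strong carbon-boron bond and a carbon-hydrogen bond would replace a weaker boron-hydrogen bond and the alkyne pi bond. The forecaster expected a single stage through one transition state, with no intermediate. The forecaster judged that a free borane would be very reactive, and it guessed a barrier on that ground.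

Now to the calculation: barriers are counted from the complex of the two partners; unless something else is named they are given in electronic energy, in the gas phase, at B3LYP-D3(BJ)/def2-SVP. The bond orders are of Wiberg's kind, in the IAO basis.

Keep your eye on B2, C8 and H2, and on the distance from C4 to H2. At 3% of the stretch of the path in which the bonds change the electronic energy at B3LYP-D3(BJ)/def2-SVP in the gas phase is 2.9 kcal/mol above the complex of the two partners, with C8-B2 at 2.32 Å (bond order 0.17), C4-H2 at 2.42 Å (0.00), B2-H2 at 1.21 Å (0.94).

Where does the transition state lie? The transition state comes at 27% of the stretch of the path in which the bonds change.

Look there at the same three bonds. At 27% of the stretch of the path in which the bonds change the electronic energy at B3LYP-D3(BJ)/def2-SVP in the gas phase is 5.1 kcal/mol above the complex of the two partners, with C8-B2 at 1.85 Å (bond order 0.46), C4-H2 at 1.98 Å (0.07), B2-H2 at 1.23 Å (0.82).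

The point at 27% of that stretch is not the path's end: its energy stands 55.8 kcal/mol above the minimum at the product end of the path.

The step has a reaction energy in electronic energy between the minima at the two ends of the path at B3LYP-D3(BJ)/def2-SVP in the gas phase that comes to -50.7 kcal/mol.

Do the bonds change together or one after the other? C8-B2 reaches half of its change at 32% of the stretch of the path in which the bonds change. Next, B2-H2 reaches half of its change at 44% of that stretch. And C4-H2 reaches half of its change at 46% of that stretch. C8-B2 is further along than C4-H2 at the transition state, and at the transition state, B2-H2 is less advanced than C8-B2. The blind forecast that C8-B2 would change before B2-H2 along the path has the numbers leaning its way: they put C8-B2 ahead, though not by enough on every measure for a firm call.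

As for the place of the transition state, the blind forecast that the transition state would be early holds: the three forming and breaking bonds have made 21% of their change in bond order at the transition state, on average: by that measure (under 40% early, over 60% late) it is early; where it lies on the way, in per cent of the stretch, is another measure. The blind forecast that the path would run in one stage holds: the path runs in one stage.

How high is the climb, then? With the larger basis on the same geometry, the step has a barrier of 4.7 kcal/mol in electronic energy above the complex of the two partners at ωB97M-V/def2-TZVP//B3LYP-D3(BJ)/def2-SVP in the gas phase. The path itself has a barrier of 5.1 kcal/mol in electronic energy above the complex of the two partners at B3LYP-D3(BJ)/def2-SVP in the gas phase. The blind forecast of 8.0 kcal/mol for the barrier in electronic energy above the complex of the two partners at B3LYP-D3(BJ)/def2-SVP in the gas phase was 2.9 kcal/mol too high.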